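The forecaster could see the two reactants, `C[N:7]=[O:3]` and `C/C=C\[NH2:5]`, the single product `C/C=C\[NH:5][N:7](C)[OH:3]`, and the list of bonds that change. It had no geometry of the saddle point, no energy and no bond order to work with. The drawn structures say this: N7-N5 forms, O3-H5 forms, N5-H5 breaks, and N7-O3 drops to a single bond. The four reacting atoms N5, H5, O3 and N7 make up a ring of four atoms at the transition state.

The forecaster reasoned that N5 would attack N7 as a nucleophile while H5 would be handed over to O3. It argued that a four-membered arrangement of this kind should carry an intrinsic penalty, since the angles at the migrating hydrogen would deviate from linear. The forecaster thought that the lone pair on N5 would be shared with the neighbouring carbon-carbon double bond, and that this should weaken the nucleophile. The methyl group on N7 was expected to temper the electrophile slightly. With no solvent or catalyst to shuttle the proton, the forecaster expected a barrier set by these handicaps. The forecaster judged that the exchange of bonds should leave the two sides roughly level or tip gently toward the product, so it expected a central transition state. For the geometry, it pictured N7-N5 as still stretched at the saddle point, and it expected H5 to sit between N5 and O3 with an O3-H5 distance above that of the product.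

Now the geometry of the saddle point. The calculation gives lengths of 1.58 Å for N7-N5 and 1.46 Å for O3-H5 and 1.15 Å for N5-H5 at the transition state. A word on definitions belongs here: the charges are IAO charges and the bond orders are of Wiberg's kind, in the IAO basis, at B3LYP-D3(BJ)/def2-SVP on the data set's geometries. In these terms the calculation gives N7-N5 with a bond order of 0.84 at the transition state and O3-H5 with a bond order of 0.29, beside N5-H5 with a bond order of 0.59. The fourth bond of the ring appears as N7-O3 with a bond order of 1.07. On how far each bond has come: N7-N5 has made 81% of its change in bond order, O3-H5 has made 33% of its change in bond order, and N5-H5 has made 36% of its change in bond order. Of the two forming bonds, N7-N5 is further along than O3-H5 at the transition state. Averaged over the ring, the three forming and breaking bonds have made 50% of their change in bond order on average at the transition state. The charges on the two ends of the former double bond come out as O3 with a charge of -0.62 e and N7 with a charge of 0.01 e.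

The energies need their convention stated: the level is B3LYP-D3/TZVP in the gas phase and the energies are given in electronic energy, unless something else is named; a barrier is counted from the separate reactants, each as the data set optimised it on its own. The energies are the RGD1 data set's own, at B3LYP-D3/TZVP; the set assigned the saddle point to this reaction with a trained classifier and reports no path followed from it at a DFT level; bond orders and charges are ours, at B3LYP-D3(BJ)/def2-SVP on the data set's geometries. What is shown, then, is a saddle point with an assignment of that kind. For the forward direction the calculation gives a 41.3 kcal/mol barrier in electronic energy at B3LYP-D3/TZVP in the gas phase (above the separate reactants, each as the data set optimised it on its own). Between the two sides it gives a reaction energy of -7.0 kcal/mol in electronic energy at B3LYP-D3/TZVP in the gas phase (between the molecules of the two sides, each as the data set optimised it on its own). For the back reaction it gives a reverse barrier of 48.2 kcal/mol in electronic energy at B3LYP-D3/TZVP in the gas phase (above the product as the data set optimised it on its own).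

The verdicts follow item by item. On the height of the barrier, the blind forecast of 27.0 kcal/mol for the barrier in electronic energy at B3LYP-D3/TZVP in the gas phase (above the separate reactants, each as the data set optimised it on its own) came out 14.3 kcal/mol too low. On the character of the saddle point, the blind forecast that the transition state would be central holds: this is a central transition state. On the nitrogen-nitrogen distance, the blind forecast of 1.80 Å for N7-N5 at the transition state came out 0.22 Å too long. On the distance from the oxygen to the hydrogen, the forecast of 1.35 Å for O3-H5 came out 0.11 Å too short, which counts as a hit.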